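`C[C:8]#[N+:5][C-:7](C)[C:3](C)=[O:9]>>C[c:8]1[n:5][c:7](C)[c:3](C)[o:9]1`

`C[C:8]#[N+:5][C-:7](C1CCC1)[C:3](C)=[O:9]>>C[c:8]1[n:5][c:7](C2CCC2)[c:3](C)[o:9]1`

One class holds both reactions shown: taken from left to right as drawn, either one is a ring closure of a C-acyl nitrile ylide to an oxazole.

The single change between the two structures lies on C7: the methyl member carries a methyl group there, the cyclobutyl member a cyclobutyl group, a four-membered carbon ring joined to C7 through one of its ring carbons. On the left-hand side of each member stands an open-chain ylide: C8 is triple-bonded to N5, N5 bears a formal positive charge, its neighbour C7 a formal negative charge, and C7 is joined to C3, the carbonyl carbon of an acetyl group whose oxygen is O9. On the right-hand side of each stands an oxazole, a five-membered ring with no formal charges. In both members one new bond appears: C8-O9 closes the ring. No bond between two atoms is lost outright. With the oxazole drawn in one form of alternating bonds, C8-N5 drops to a double bond, C3-O9 drops to a single bond, and C7-C3 rises to a double bond. The varied group stands on C7 on both sides, an atom of C7-C3. The new bond C8-O9 lies one atom removed from C7 in each direction: N5 stands between C7 and C8, and C3 between C7 and O9.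

What is compared throughout is the reaction energy at B3LYP-D3(BJ)/def2-SVP in the gas phase; the same structures, optimised at B3LYP-D3(BJ)/def2-SVP, are used for both kinds of energy, and the harmonic frequencies come from that level; two reaction energies within 1.0 kcal/mol of each other are too close to call; otherwise the more negative one is named as the lower; a reaction energy is, for both members, the difference between the reactant and the product, each at its lowest located minimum, left-hand side subtracted from right-hand side; the conditions behind a free energy are an ideal gas at 1 atm for each molecule, and 298.15 K. The methyl member has a reaction energy of -44.0 kcal/mol in electronic energy, the cyclobutyl member one of -42.2 kcal/mol; the difference comes to 1.8 kcal/mol, and the lower value belongs to the methyl member. For the reaction energy in free energy the calculation returns -39.6 kcal/mol for the methyl member and -38.4 kcal/mol for the cyclobutyl member, so that the methyl member lies 1.2 kcal/mol lower. The difference, the cyclobutyl member's reaction energy less the methyl member's, is what a formal exchange would cost or give: the cyclobutyl member's reaction forwards together with the methyl member's backwards. The step from electronic energy to free energy changes the reaction energy of the methyl member by +4.4 kcal/mol and that of the cyclobutyl member by +3.8 kcal/mol; that takes the difference from +1.8 kcal/mol to +1.2 kcal/mol: a change of 0.6 kcal/mol. For 40 counted pairs from 41 reactions of the class, by size, reaction energies shift by 4.3 kcal/mol in the median and differences change by 0.7 kcal/mol; eight in ten differences change by no more than 1.2 kcal/mol; a lower member is named in electronic energy in 29 pairs; in free energy that member stays lower in 23, gives way in none, and the call is too close in 6; this pair is one of the pairs counted for the class. Looking ahead to the next pair of this class, the difference in free energy can be put equal to the one in electronic energy, a rule that is off by 1.2 kcal/mol or less eight times out of ten; in 23 of the 29 ranked pairs the lower member stays the same; single reaction energies are shifted at least twice as much, 4.3 kcal/mol against 0.7 kcal/mol in the median; the accuracy of the harmonic treatment is not what these counts test. Held against that rule, this pair's difference changes by 0.6 kcal/mol, within the rule's 1.2 kcal/mol; the methyl member stays the lower member, in electronic energy and in free energy.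

How often such an estimate holds was counted on some computed cases of the class; for further cases it may hold less often.

On the same geometries the more reliable ωB97M-V/def2-TZVP gives electronic reaction energies of -52.3 kcal/mol for the methyl member and -51.0 kcal/mol for the cyclobutyl member.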